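`CC[C@@H](C[C:3](c1ccc(Cl)c(Cl)c1)=[O:4])N1CCCC1.[RuH2:1]<-1<-2(<-[NH:6](CC[P]1(C(C)C)C(C)C)CC[P]2(C(C)C)C(C)C)<-[C-]#[O+]`

Start with the organic partner, a dichlorophenyl ketone carrying a pyrrolidine ring and an ethyl group on its side chain; carbonyl carbon C3 and oxygen O4 are bonded to each other, and neither is bonded to the metal. Its companion is a ruthenium hydride, and the step reads: `CC[C@@H](C[C:3](c1ccc(Cl)c(Cl)c1)=[O:4])N1CCCC1.[RuH2:1]<-1<-2(<-[NH:6](CC[P]1(C(C)C)C(C)C)CC[P]2(C(C)C)C(C)C)<-[C-]#[O+]>>CC[C@@H](C[C@@H:3](c1ccc(Cl)c(Cl)c1)[O-:4])N1CCCC1.[RuH+:1]<-1<-2(<-[C-]#[O+])<-[NH:6](CC[P]1(C(C)C)C(C)C)CC[P]2(C(C)C)C(C)C`.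

The source of energies and structures is a neural network potential named OrbMol v2. In the drawing an arrow marks a bond for which the ligand gives both electrons. The ligands of Ru1 at the start include carbon monoxide and an amine pincer with two diisopropylphosphino arms. Ru1 also carries hydrogen H1, and amine nitrogen N6 carries hydrogen H6. In kind, the step is a hydride transfer from ruthenium to a carbonyl carbon, which gives an ion pair. As drawn, C3-H1 forms while Ru1-H1 breaks. At the end C3 carries the dichlorophenyl ring, O4, the former H1 and the side chain, with the negative charge on O4 and the positive charge on Ru1. The pyrrolidine and the aryl ring take no part in the drawn change.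

Some questions stay open. How do the partners lie before anything moves? How far has H1 travelled at the saddle point? Does H1 lose all contact with Ru1, and what becomes of H6?

At the start the two drawn molecules lie together as one complex. No bond lengths are given for the start and the end, as too few were checked.

Take the moving hydrogen first. C3-H1 is 1.64 Å at the transition state, and Ru1-H1 reads 1.78 Å at the saddle point. The angle Ru1-H1-C3 is 142° at the saddle, and O4-C3 reads 1.25 Å at the saddle. Then comes the amine side. O4···H6 is 1.88 Å in the transition structure, while N6-H6 is 1.03 Å at the saddle. The angle N6-H6-O4 is 156° at the saddle, and Ru1-N6 stands at 2.18 Å at the saddle.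

Though it is not drawn, at the end H1 is still held by Ru1 as well. H6 stays on N6, and at the end it holds O4 in an ion pair, and its own move was not followed.

Last, the energies. OrbMol v2 imitates ωB97M-V/def2-TZVPD, and a small network taught at this level on similar steps corrected its electronic energies. Zero-point energy is left out of the electronic energies, and a hydrogen moves in this step. Values are gas-phase electronic energy, measured from the first minimum. The step climbs to a saddle point 6.7 kcal/mol above the start. The barrier is counted from a single arrangement and conformer of the partners, and a lower one is not ruled out. The step ends 1.8 kcal/mol above its start. The product form faces a barrier of 4.9 kcal/mol for the way back. The earlier and later steps of the cycle were not calculated.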